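`CCC(=O)[C:9]1=[CH:10][CH2:2][S:5](=O)(=O)[CH2:1][CH:3]=[CH:8]1>>CCC(=O)/[C:9]([CH:10]=[CH2:2])=[CH:8]/[CH:3]=[CH2:1].O=[S:5]=O`

`N#Cc1cccc([C:9]2=[CH:10][CH2:2][S:5](=O)(=O)[CH2:1][CH:3]=[CH:8]2)c1>>N#Cc1cccc(/[C:9]([CH:10]=[CH2:2])=[CH:8]/[CH:3]=[CH2:1])c1.O=[S:5]=O`

Taken from left to right as drawn, the one reaction is a cheletropic loss of sulfur dioxide from a 2,7-dihydrothiepine 1,1-dioxide to a hexa-1,3,5-triene whose middle double bond is cis along the chain and so is the other.

The single change between the two structures is the group on C9: a propanoyl group in the propanoyl member, a 3-cyanophenyl group in the 3-cyanophenyl member. On the left of each arrow stands one molecule with a seven-membered ring. On the right stand two molecules, sulfur dioxide and an open chain of six carbons, running C1, C3, C8, C9, C10, C2, with the group as its branch.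

The bond changes are the same in both members. C2-S5 and C1-S5 break, and S5 with its two oxygens makes up the sulfur dioxide. C1 and C2 become the two methylene ends of the chain. C10-C9 and C8-C3, the double bonds of the ring, each drop to a single bond. C2-C10, C9-C8 and C3-C1 each rise to a double bond.

The group is attached to C9 on both sides, so it sits directly on an atom whose bonds change: C10-C9 and C9-C8 meet there. C9 carries neither of the bonds that break. On the left, S5 lies three bonds from C9 through C10 and C2, and four bonds through C8, C3 and C1. In the propanoyl member the atom bonded to C9 is the carbonyl carbon. In the 3-cyanophenyl member it is a carbon of the benzene ring, and the cyano group stands meta to that carbon.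

Which member has the lower, that is the more negative, reaction energy is said only for differences above 1.0 kcal/mol; one definition serves both members: right-hand side less left-hand side, taken between the separate, relaxed molecules of the two sides; the four reaction energies are computed at B3LYP-D3(BJ)/def2-SVP for the gas phase; the four numbers rest on the structures optimised at B3LYP-D3(BJ)/def2-SVP, on which the harmonic frequencies are computed at the same level; in the free energies the temperature is 298.15 K and each molecule is an ideal gas at 1 atm; where one molecule becomes two, vibration is traded for the free motion of a further molecule, and the entropy so gained puts the reaction energy in free energy below the electronic one.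

The propanoyl member's reaction energy in electronic energy amounts to 15.2 kcal/mol, the 3-cyanophenyl member's to 13.1 kcal/mol: the 3-cyanophenyl member is lower in reaction energy by 2.1 kcal/mol.

The reaction energies in free energy are -2.6 kcal/mol (the propanoyl member) and -4.8 kcal/mol (the 3-cyanophenyl member): a difference of 2.2 kcal/mol, and the 3-cyanophenyl member lies lower.

The difference, the 3-cyanophenyl member's reaction energy less the propanoyl member's, is itself a reaction energy: that of a formal exchange, the 3-cyanophenyl member's reaction run forwards and the propanoyl member's run backwards.

As the kind of energy changes, the propanoyl member's reaction energy shifts by -17.8 kcal/mol, the 3-cyanophenyl member's by -17.9 kcal/mol: the difference goes from -2.1 kcal/mol to -2.2 kcal/mol, a change of 0.1 kcal/mol.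

Within the class (128 counted pairs from 92 reactions), the median sizes are 17.9 kcal/mol for the shift of a reaction energy and 0.3 kcal/mol for the change of a difference; in eight pairs out of ten the change stays at 0.7 kcal/mol or less; for the 82 pairs that can be ranked in electronic energy, the ranking in free energy is the same in 75, reversed in none and too close to call in 7; that count includes this pair.

Given a further pair from this class, estimate the difference in free energy by the one in electronic energy; eight times out of ten the two lie within 0.7 kcal/mol; in 75 of the 82 ranked pairs the lower member stays the same; single reaction energies are shifted at least twice as much, 17.9 kcal/mol against 0.3 kcal/mol in the median; whether the harmonic treatment is right in itself, these counts do not say.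

The rule, applied to this pair, misses by 0.1 kcal/mol, within the 0.7 kcal/mol allowed; and the 3-cyanophenyl member keeps the lower reaction energy from electronic energy to free energy.

How often such an estimate holds was counted on some computed cases of the class; for further cases it may hold less often.

With the geometries unchanged, a better level, ωB97M-V/def2-TZVP, gives electronic reaction energies of +24.1 kcal/mol for the propanoyl member and +21.0 kcal/mol for the 3-cyanophenyl member. In free energy that makes +6.3 kcal/mol for the propanoyl member and +3.1 kcal/mol for the 3-cyanophenyl member, which is uphill, not downhill.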